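A: The first reaction is `C/[CH:10]=[CH:8]\[C:7](N)(O)[CH:3]=O>>C[CH:10]([CH:3]=O)/[CH:8]=[C:7](\N)O`, and the second reaction is `C#[C:9][CH:5](C[C:2](C)=[O:12])[OH:4]>>C#[C:9][C:2](C)(C[CH:5]=[O:4])[OH:12]`.

B: Take the aldehyde whose formyl group shifts and the hydroxy ketone whose ethynyl group shifts: which of the two has the higher free-energy barrier, and how far apart do the two barriers lie?

A: Start with the aldehyde. C7 carries four groups: an amino group, a hydroxyl group, the formyl group with its carbon C3, and the alkene carbon C8. C8 is joined by a double bond to C10, and C10 bears a methyl group.

B: Follow C3, the carbon of the formyl group.

A: The C7-C3 bond breaks and the C3-C10 bond forms. The formyl group leaves C7 and arrives at C10, the other end of the alkene. Its own carbon-oxygen double bond is drawn on both sides of the arrow.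

B: That leaves C7 short of a bond, and it gives C10 one too many beside its double bond.

A: The double bond moves over: C8-C10 drops to a single bond and C7-C8 rises to a double bond. C8 stands between C7 and C10 on both sides of the arrow. What is new in the product is an alkene carbon, C7, that bears both the amino group and the hydroxyl group, and a saturated carbon, C10, that bears the methyl group, the formyl group, C8 and a hydrogen. At the transition state the reacting atoms C3, C7, C8 and C10 form a ring of four atoms.

B: Place the hydrogens on this molecule.

A: They sit on the methyl group, on C10, on C8, on the amino group, on the hydroxyl group and on C3.

B: Turn to the ethynyl group on C5.

A: C5 carries four groups as well: the ethynyl group through its carbon C9, the hydroxyl group made up of O4 and H4, a hydrogen, and a methylene group. The methylene group links C5 to the ketone carbon C2, which bears a methyl group and the carbonyl oxygen O12.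

B: C9 is the atom that travels, then.

A: Yes. The C5-C9 bond breaks and the C2-C9 bond forms, which takes the ethynyl group across the methylene group from C5 to C2. The triple bond of the ethynyl group is drawn on both sides of the arrow.

B: Now H4, on O4.

A: The O4-H4 bond breaks and the O12-H4 bond forms: H4 passes from O4 to O12. C5-O4 rises to a double bond and C2-O12 drops to a single bond. In the product C5 is an aldehyde carbon, and C2 is a saturated carbon that bears the hydroxyl group, the ethynyl group, the methyl group and the methylene group. The ketone of the reactant is gone, and an aldehyde stands in its place at the other end of the chain. At the transition state H4, O4, C5, C9, C2 and O12 form a ring of six atoms.

B: Place the hydrogens here too.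

A: They sit on the end carbon of the ethynyl group, on C5, on O4, on the methylene group and on the methyl group.

B: Lay the two drawings next to each other, group by group.

A: Both reactions carry a carbon group from one carbon atom to another, and both products hold an aldehyde. The group that moves is a formyl group in the first reaction and an ethynyl group in the second reaction. The first reaction shifts a carbon-carbon double bond along its chain, and the second reaction shifts a carbonyl group along its chain. The first molecule holds a nitrogen atom, and the second holds carbon, oxygen and hydrogen alone. Read across the two drawings, in the second reaction a hydrogen is among the atoms whose bonds form or break, in the first reaction none is; both start from one molecule and end as one; the two are paired because their electronic barriers lie within 5.0 kcal/mol, their heavy atoms within three, they share no molecule and are not of one class.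

B: Keep H4 in view: it stands on O4 in the reactant and on O12 in the product.

A: All barriers here stand at ωB97M-V/def2-TZVP on geometries from B3LYP-D3(BJ)/def2-SVP in the gas phase; each barrier is counted from the minimum at the reactant end of the path. Temperature 298.15 K; zero-point and thermal terms from a frequency calculation at B3LYP-D3(BJ)/def2-SVP. The first reaction's barrier in kcal/mol: electronic energy 60.4; with zero-point energy 58.9; enthalpy 58.3; free energy (harmonic, 1 atm) 60.3; free energy (low modes after Grimme, 1 M) 59.7. For the second reaction, in kcal/mol: 60.6 in electronic energy, 57.6 with zero-point energy, 57.2 as an enthalpy, 58.7 as a free energy (harmonic, 1 atm), 58.2 as a free energy (low modes after Grimme, 1 M). Moving the standard state from 1 atm to 1 M leaves both free-energy barriers as they are: in each reaction one species goes in and one saddle point comes out. What is left of the last step once the standard state is set aside, -0.6 in the first reaction and -0.5 kcal/mol in the second, is the low modes' treatment after Grimme. The two barriers, within 1.0 kcal/mol of each other in electronic energy, lie 1.5 kcal/mol apart in free energy (low modes after Grimme, 1 M), the first reaction's the higher. Step by step, the first reaction's barrier less the second's changes by +1.5 with zero-point energy, by -0.2 on the way to enthalpy, by +0.5 on the way to free energy and by -0.1 kcal/mol in the last step: together +1.7 kcal/mol, from -0.2 kcal/mol in electronic energy to +1.5 kcal/mol in free energy (low modes after Grimme, 1 M); a plus raises the first reaction's barrier against the second's. The largest of the four parts is that of zero-point energy; in 74 of every 100 pairs of this kind (a hydrogen at the changing bonds in one reaction alone; both from one molecule to one) chosen as this one is, computed alike, in which one step leads at all, the same step leads. Adding zero-point energy moves the second reaction's barrier by -3.0 and the first reaction's by -1.5 kcal/mol: the second reaction's step is the lower.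

B: O4-H4 is the bond to hydrogen that breaks, and it sits in the hydroxyl group on C5.

A: As drawn, the first reaction starts with nine bonds to hydrogen, the second with eight. The first reaction has nine modes above 2,500 cm-1 in the reactant and nine at the saddle point; the second has eight and seven; in both the first count equals the number of bonds to hydrogen atoms; the second reaction has one such mode fewer at its saddle point and one bond to hydrogen that breaks, O4-H4; the first reaction has none fewer and none that breaks. The first reaction's zero-point step has -0.6 from the modes above 2,500 cm-1 and -0.9 kcal/mol from all other modes together, the second's -5.2 and +2.2 kcal/mol: the part of the modes above 2,500 cm-1 is the lower in the second reaction. In this pair, as in 79 of 100 of its kind, the lower zero-point step is that of the reaction with a hydrogen among the atoms whose bonds form or break; here every pair of the kind is counted, whichever step leads, and only the two zero-point steps are compared. The modes above 2,500 cm-1 are the stretches of the bonds to hydrogen; in the second reaction the hydrogen whose bond breaks has no such stretch at the saddle point, and that stretch's zero-point energy comes off the barrier; all other modes together close again 3.1 kcal/mol of the gap of 4.6 kcal/mol that the modes above 2,500 cm-1 put between the two zero-point steps.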